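Start with the groups on and next to the reacting atoms, as drawn: `C/[N:9]=[C:3](\C1CC1)[N-:5][N+:2]#[C:1]c1ccc([N+](=O)[O-])cc1>>C[n:9]1[c:3](C2CC2)[n:5][n:2][c:1]1-c1ccc([N+](=O)[O-])cc1`. The step drawn here, read from left to right, is a ring closure of an N-imidoyl nitrile imine to a 4H-1,2,4-triazole. C1 carries a para-nitrophenyl group, with the nitro group on the ring carbon opposite the point of attachment, and C1 is triple-bonded to N2. N2 bears a formal positive charge, and N5, bonded to it, bears a formal negative charge. C1, N2 and N5 are the nitrile imine unit. N5 is the link to the imidoyl part: it is singly bonded to C3, C3 carries a cyclopropyl group, and C3 is double-bonded to N9. N9 carries a methyl group. The two ends of the open chain are C1 and N9. The one bond that forms is C1-N9, and it closes the chain. Written with localised bonds, C3-N9 drops to a single bond, N5-C3 rises to a double bond, and C1-N2 drops to a double bond. What is new in the product is a five-membered ring of three nitrogens and two carbons, with every ring atom formally neutral. C1 now bears N2, N9 and the aryl group; N9 now bears C1, C3 and the methyl group. Both barriers are electronic energies in the gas phase, counted from the reactant at its lowest located minimum, on geometries from B3LYP-D3(BJ)/def2-SVP. This step's barrier reads 4.1 kcal/mol at B3LYP-D3(BJ)/def2-SVP and 4.0 kcal/mol at ωB97M-V/def2-TZVP, a move by -0.1 kcal/mol. In its class 65 steps are computed alike, median move -1.1 kcal/mol; the middle eight tenths reach from -1.8 kcal/mol to -0.8 kcal/mol: this step lies over the upper end of that span. What carries over to a next step computed alike is the barrier at B3LYP-D3(BJ)/def2-SVP plus the class's median, with an allowance of 0.7 kcal/mol, as an estimate of the barrier at ωB97M-V/def2-TZVP: in the class itself that held for eight of ten or more of the steps. Left as they are, this step's two barriers are 0.1 kcal/mol apart; the sum with the median, 3.0 kcal/mol, is 1.0 kcal/mol off, outside the allowance; for this one step adding the median widens the miss. This step is not among the 65 steps counted.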